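`O=[CH:7][CH:6]1C=C[C:5]1=[O:9]`

Student: How much does the barrier of this formyl shift move when the energy is taken at other levels?

Tutor: Start with the ring of atoms in which the bonds change: C7, C6, C5 and O9. At the saddle point these reacting atoms form a ring of four. Now read the step off the structures. The reactant `O=[CH:7][CH:6]1C=C[C:5]1=[O:9]` is a four-membered carbocycle that carries a ketone oxygen, O9, on C5 and a formyl group, with carbon C7, on the neighbouring ring carbon C6. In the product `O=[CH:7][O:9][C:5]1=CC=[CH:6]1` the formyl carbon sits on the oxygen. So C7-O9 forms and C6-C7 breaks. Around them the drawn bonds adjust: the bonds from C5 and C6 to their unlabelled ring neighbours rise to double bonds, the bond between those neighbours drops to a single bond, and C5-O9 drops to a single bond. The formyl group has moved from carbon to oxygen, across the atom that lies between, C5.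

The saddle point and the minima on both sides of it were optimised at B3LYP-D3(BJ)/def2-SVP in the gas phase. Every other level named below is a single point on those same geometries. That leaves several questions open. How high is the climb at the geometry's own level? What do the other levels make of it? And how large is each shift?

One convention comes before any energy: unless something else is named, an energy here is an electronic energy at B3LYP-D3(BJ)/def2-SVP in the gas phase, and a barrier is counted from the minimum at the reactant end of the path.

For the climb from `O=CC1C=CC1=O` to the saddle point, the calculation finds a barrier of 77.4 kcal/mol in electronic energy above the minimum at the reactant end of the path at B3LYP-D3(BJ)/def2-SVP in the gas phase. Take away the dispersion term and keep everything else, and the result is a barrier of 76.8 kcal/mol in electronic energy above the minimum at the reactant end of the path at B3LYP/def2-SVP//B3LYP-D3(BJ)/def2-SVP in the gas phase. Moving on to the next level in the series, we meet a barrier of 78.2 kcal/mol in electronic energy above the minimum at the reactant end of the path at M06-2X/def2-TZVP//B3LYP-D3(BJ)/def2-SVP in the gas phase. The last level in the series yields a barrier of 78.8 kcal/mol in electronic energy above the minimum at the reactant end of the path at ωB97M-V/def2-TZVP//B3LYP-D3(BJ)/def2-SVP in the gas phase.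

Now the reaction energies, which tell where `O=COC1=CC=C1` lies against the reactant. At the geometry's own level the step has a reaction energy of 48.1 kcal/mol in electronic energy between the minima at the two ends of the path at B3LYP-D3(BJ)/def2-SVP in the gas phase. With the dispersion term left out, the computed value is a reaction energy of 47.0 kcal/mol in electronic energy between the minima at the two ends of the path at B3LYP/def2-SVP//B3LYP-D3(BJ)/def2-SVP in the gas phase. Next comes a reaction energy of 45.0 kcal/mol in electronic energy between the minima at the two ends of the path at M06-2X/def2-TZVP//B3LYP-D3(BJ)/def2-SVP in the gas phase. The series closes with a reaction energy of 47.1 kcal/mol in electronic energy between the minima at the two ends of the path at ωB97M-V/def2-TZVP//B3LYP-D3(BJ)/def2-SVP in the gas phase.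

Only now the shifts of the barrier, which answer your question, taken in the same order. As for the dispersion term, at B3LYP-D3(BJ)/def2-SVP, in electronic energy, the D3(BJ) dispersion term moves the barrier, counted from the minimum at the reactant end of the path, by 0.6 kcal/mol, which counts as about the same. For the next level, in electronic energy in the gas phase, the change from B3LYP-D3(BJ)/def2-SVP to M06-2X/def2-TZVP//B3LYP-D3(BJ)/def2-SVP moves the barrier, counted from the minimum at the reactant end of the path, by 0.8 kcal/mol, which counts as about the same. And finally, in electronic energy in the gas phase, the change from B3LYP-D3(BJ)/def2-SVP to ωB97M-V/def2-TZVP//B3LYP-D3(BJ)/def2-SVP raises the barrier, counted from the minimum at the reactant end of the path, by 1.5 kcal/mol.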